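Which bonds have to be made and broken in `C[C:2]1=[C:5](C)[CH2:9][N:3]=[N:1][CH2:4]1>>C[C:2]([C:5](C)=[CH2:9])=[CH2:4].[N:3]#[N:1]`, and what barrier does this step have? As drawn, from left to right, this step is a retro-Diels-Alder loss of dinitrogen from a 3,6-dihydropyridazine to a diene. The bonds to break are C9-N3 and C4-N1, and no bond joins two atoms that stand apart in the reactant. The reactant `C[C:2]1=[C:5](C)[CH2:9][N:3]=[N:1][CH2:4]1` is a six-membered ring of C2, C5, C9, N3, N1 and C4, with a carbon-carbon double bond between C2 and C5 and a nitrogen-nitrogen double bond between N1 and N3. C2 and C5 each bear a methyl group, C4 and C9 are methylene carbons with two hydrogens each, and N1 and N3 bear no substituent. C5-C2 drops to a single bond. C9-C5 rises to a double bond, and C2-C4 rises to a double bond. N1-N3 becomes the triple bond of the dinitrogen `N#N`. The other product is the diene `[CH2:4]=[C:2](C)[C:5](=[CH2:9])C`, whose chain runs C4, C2, C5, C9. As its zero a barrier has the reactant at its lowest located minimum; a solvent model enters by single points alone, on the geometries optimised in the gas phase; the level is B3LYP-D3(BJ)/def2-SVP throughout, and the kind of energy is electronic. This step's barrier is 14.2 kcal/mol in a conductor-like polarizable continuum model of acetonitrile and 15.0 kcal/mol in the SMD (solvation model based on density) continuum model of acetonitrile: the change of model shifts the barrier by +0.8 kcal/mol. Among the steps counted for the class, 345 in all, the median of the shifts is +0.7 kcal/mol, and +0.5 kcal/mol to +0.9 kcal/mol is the span of eight in ten; this step, itself counted, lies within that span. With a further step of the class in view, the barrier in the SMD model of acetonitrile is estimated as the one in the conductor-like model of acetonitrile plus 0.7 kcal/mol; the margin that goes with the estimate is 0.2 kcal/mol, the farthest that the span runs from its median; no error of a continuum model is in that margin, only the spread of the shift. On the present step 14.2 kcal/mol plus 0.7 kcal/mol comes out at 14.9 kcal/mol, and the calculation in the SMD model of acetonitrile has 15.0 kcal/mol, so that 0.1 kcal/mol lies between the two, inside the margin; with nothing added the gap would be 0.8 kcal/mol.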